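`COC(=O)[CH:8]=[N+:3]=[N-:7].CC(C)[C:9]#[CH:6]`

Two bonds have to be made, C8-C6 and N7-C9, in the reaction `COC(=O)[CH:8]=[N+:3]=[N-:7].CC(C)[C:9]#[CH:6]>>COC(=O)[C@@H:8]1[N:3]=[N:7][C:9](C(C)C)=[CH:6]1`. C8-N3 drops to a single bond. C6-C9, a triple bond in the starting alkyne, is drawn as a double bond in the new ring. N3-N7 is drawn as a double bond on both sides of the arrow.

As drawn, from left to right, this step is a 1,3-dipolar cycloaddition of a diazo compound to an alkyne.

On the left, C8 carries the ester group and one hydrogen, and it is bonded to N3, which is bonded in turn to the end atom N7. N3 is drawn with a formal plus charge and N7 with a formal minus charge. In the alkyne, C6 carries one hydrogen and C9 carries the isopropyl group. C8 joins C6 and N7 joins C9, so a ring closes. That ring has five atoms: C8, N3, N7, C9 and C6. Both nitrogen atoms are drawn neutral in it, C8 keeps its hydrogen and its ester group, and C6 keeps its hydrogen.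

Following these atoms along the path calls for two conventions. The setting, unless another is named: electronic energy, B3LYP-D3(BJ)/def2-SVP, the gas phase, with a barrier measured from the complex of the two partners. Bond orders are Wiberg bond orders in the IAO basis. Along the path the bonds change in one stage.

The atoms to watch are C8 and C6, and N7 and C9: the point at 4% of the stretch of the path in which the bonds change has an electronic energy at B3LYP-D3(BJ)/def2-SVP in the gas phase of 14.4 kcal/mol above the complex of the two partners, with 2.54 Å for C8-C6 (bond order 0.07), 2.55 Å for N7-C9 (0.06).

Where on this path does the transition state lie?

32% of the stretch of the path in which the bonds change lies before the transition state.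

How far have the two forming bonds, C8-C6 and N7-C9, come in bond order at that saddle point?

The two forming bonds have made 28% of their change in bond order at the transition state, on average: by that measure (under 40% early, over 60% late) it is early; where it lies on the way, in per cent of the stretch, is another measure.

How high does the transition state stand above the complex?

In the calculation, the climb comes to a barrier of 22.2 kcal/mol at B3LYP-D3(BJ)/def2-SVP in the gas phase, in electronic energy, above the complex of the two partners, beside a barrier of 23.8 kcal/mol at ωB97M-V/def2-TZVP//B3LYP-D3(BJ)/def2-SVP in the gas phase, in electronic energy, above the complex of the two partners.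

What do C8-C6 and N7-C9 look like beyond the transition state, and how much energy is there between the complex and the ring?

The point at 76% of the stretch of the path in which the bonds change has an electronic energy at B3LYP-D3(BJ)/def2-SVP in the gas phase of 10.3 kcal/mol below the complex of the two partners, with 1.67 Å for C8-C6 (bond order 0.90), 1.84 Å for N7-C9 (0.78). From the point at 76% of that stretch the energy has 29.5 kcal/mol yet to fall to the minimum at the product end of the path. The calculation gives a reaction energy of -39.8 kcal/mol at B3LYP-D3(BJ)/def2-SVP in the gas phase, in electronic energy, between the minima at the two ends of the path.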